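How high is the barrier of this step, when one saddle point can be quoted as several different numbers?

Begin with the reaction as drawn: `C[C:8]#[N+:5][CH2-:3].COC(=O)C[C:2](C)=[CH2:4]>>COC(=O)C[C@@:2]1(C)[CH2:3][N:5]=[C:8](C)[CH2:4]1`. In the nitrogen partner, C8 carries a methyl group and is triply bonded to the positively charged N5, and N5 holds the negatively charged methylene end C3. In the ester partner, C4 is the unsubstituted methylene end of the double bond, while C2 carries a methyl group and a methylene that bears the ester group. Two new bonds form, C8-C4 and C3-C2, while C4-C2 drops to a single bond and N5-C8 drops from a triple to a double bond. The drawn product is a five-membered ring with one nitrogen in it. The step drawn here, read from left to right, is a 1,3-dipolar cycloaddition of a nitrile ylide to an alkene.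

What might one make of this from the structures alone? The forecaster pictured the ylide as a reactive species that should react with a low barrier. It reasoned that the ester group should give little activation, with a methylene between it and the double bond. It expected the quaternary centre forming at C2 to add somewhat to the barrier. The dipole's reactivity should still keep that barrier down. The forecaster reasoned that the ylide starts high in energy. The product should then gain two carbon-carbon bonds and a carbon-nitrogen double bond, and the reaction energy should come out strongly negative.

Numbers need a convention, so let us fix one. The setting, unless another is named: electronic energy, ωB97M-V/def2-TZVP//B3LYP-D3(BJ)/def2-SVP, the gas phase, with a barrier measured from the separated molecules. The calculation finds an 8.2 kcal/mol barrier at ωB97M-V/def2-TZVP//B3LYP-D3(BJ)/def2-SVP in the gas phase, in electronic energy, above the separated molecules. The blind forecast of 11.0 kcal/mol for the barrier in electronic energy above the separated molecules at ωB97M-V/def2-TZVP//B3LYP-D3(BJ)/def2-SVP in the gas phase came out 2.8 kcal/mol too high.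

Now walk from one kind of energy to the next. Zero-point energy is the first addition, and with it the climb stands at a 9.2 kcal/mol barrier at ωB97M-V/def2-TZVP//B3LYP-D3(BJ)/def2-SVP in the gas phase, in electronic energy with zero-point energy, above the separated molecules. The barrier, counted from the separated molecules, moves by 1.0 kcal/mol when electronic energy with zero-point energy takes the place of electronic energy at B3LYP-D3(BJ)/def2-SVP in the gas phase: the two values count as about the same.

The enthalpy of activation is the difference in heat content between the saddle point and the separated molecules, with zero-point and thermal energy counted in. Its value here is an 8.8 kcal/mol barrier at ωB97M-V/def2-TZVP//B3LYP-D3(BJ)/def2-SVP in the gas phase, in enthalpy, above the separated molecules.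

Free energy comes next, with a 21.8 kcal/mol barrier at ωB97M-V/def2-TZVP//B3LYP-D3(BJ)/def2-SVP in the gas phase, in free energy (harmonic, 1 atm), above the separated molecules. The barrier, counted from the separated molecules, rises by 13.6 kcal/mol when free energy (harmonic, 1 atm) takes the place of electronic energy at B3LYP-D3(BJ)/def2-SVP in the gas phase. A different treatment of the low modes brings a 22.2 kcal/mol barrier at ωB97M-V/def2-TZVP//B3LYP-D3(BJ)/def2-SVP in the gas phase, in free energy (low modes after Grimme, 1 atm), above the separated molecules. A switch of standard state yields a 19.9 kcal/mol barrier at ωB97M-V/def2-TZVP//B3LYP-D3(BJ)/def2-SVP in the gas phase, in free energy (harmonic, 1 M), above the separated molecules. Both switches at once yield a 20.3 kcal/mol barrier at ωB97M-V/def2-TZVP//B3LYP-D3(BJ)/def2-SVP in the gas phase, in free energy (low modes after Grimme, 1 M), above the separated molecules.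

Now keep the geometries and swap the method. The barrier in electronic energy above the separated molecules in the gas phase, always with the saddle point and the minima on both sides as optimised at B3LYP-D3(BJ)/def2-SVP, comes to 5.1 kcal/mol at B3LYP-D3(BJ)/def2-SVP, 4.3 kcal/mol at PBE0-D3(BJ)/def2-SVP, 7.3 kcal/mol at ωB97X-D/def2-SVP and 8.2 kcal/mol at ωB97M-V/def2-TZVP. Two of these can be set against the level that produced the geometries. With B3LYP-D3(BJ)/def2-SVP as the reference, PBE0-D3(BJ)/def2-SVP//B3LYP-D3(BJ)/def2-SVP moves the barrier, counted from the separated molecules, by no more than 0.8 kcal/mol, in electronic energy in the gas phase: the two values count as about the same. For the other one, with B3LYP-D3(BJ)/def2-SVP as the reference, ωB97X-D/def2-SVP//B3LYP-D3(BJ)/def2-SVP gives a barrier, counted from the separated molecules, that is 2.2 kcal/mol higher, in electronic energy in the gas phase.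

Last comes the question of where the step leads. The step has a reaction energy of -73.7 kcal/mol at ωB97M-V/def2-TZVP//B3LYP-D3(BJ)/def2-SVP in the gas phase, in electronic energy, between the minima at the two ends of the path. The path shows a reaction energy of -66.1 kcal/mol at B3LYP-D3(BJ)/def2-SVP in the gas phase, in electronic energy, between the minima at the two ends of the path. The step reaches a reaction energy of -79.8 kcal/mol at ωB97M-V/def2-TZVP//B3LYP-D3(BJ)/def2-SVP in the gas phase, in electronic energy, between the separate, relaxed molecules of the two sides. The blind forecast of -56.0 kcal/mol for the reaction energy in electronic energy between the separate, relaxed molecules of the two sides at ωB97M-V/def2-TZVP//B3LYP-D3(BJ)/def2-SVP in the gas phase came out 23.8 kcal/mol too high.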